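The cyano member: `C[C:4]1=[CH:8][CH2:5][S:7](=O)(=O)[CH2:9][CH:10]=[C:1]1C#N>>C/[C:4]([CH:8]=[CH2:5])=[C:1](\C#N)[CH:10]=[CH2:9].O=[S:7]=O`

The 3-fluorophenyl member: `C[C:4]1=[CH:8][CH2:5][S:7](=O)(=O)[CH2:9][CH:10]=[C:1]1c1cccc(F)c1>>C/[C:4]([CH:8]=[CH2:5])=[C:1](\c1cccc(F)c1)[CH:10]=[CH2:9].O=[S:7]=O`

Each of the two reactions drawn here, read from left to right, is a cheletropic loss of sulfur dioxide from a 2,7-dihydrothiepine 1,1-dioxide to a hexa-1,3,5-triene whose middle double bond is cis along the chain.

Same in both: the ring and everything that happens to it. Each reactant is a seven-membered ring of six carbons and one sulfur, and that sulfur carries two oxygens. Going round the ring from the sulfur gives S7, C5, C8, C4, C1, C10, C9 and back to S7. C5 and C9 are the two methylene carbons bonded to S7. The drawn ring double bonds are C8-C4 and C1-C10, linked through the single bond C4-C1, and C4 carries a methyl group in both members.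

Two bonds break, C5-S7 and C9-S7, and no new bond forms between atoms that were apart. In the drawn chain, C5-C8 and C10-C9 each rise to a double bond, and so does C4-C1. C8-C4 and C1-C10 each drop to a single bond.

The one changed group sits on C1: a cyano group in the cyano member, a 3-fluorophenyl ring in the other. Neither breaking bond touches C1. It stands two bonds from C9, by way of C10, and three bonds from C5, by way of C4 and C8.

The products are sulfur dioxide, made of S7 and its two oxygens, and the open carbon chain, with the methyl group still on C4 and the changed group still on C1.

Which barrier is the lower is said only for gaps over 1.0 kcal/mol; both members' barriers are counted from the reactant at its lowest located minimum; electronic energy and the gas phase hold for every barrier here; one set of geometries, from B3LYP-D3(BJ)/def2-SVP, serves both levels.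

The barriers at B3LYP-D3(BJ)/def2-SVP are 21.3 kcal/mol for the cyano member and 23.1 kcal/mol for the 3-fluorophenyl member: the two lie 1.8 kcal/mol apart, and the cyano member has the lower barrier.

For the cyano member the barrier at ωB97M-V/def2-TZVP is 37.7 kcal/mol, for the 3-fluorophenyl member it is 40.0 kcal/mol: the two lie 2.3 kcal/mol apart, and the cyano member has the lower barrier.

Going from B3LYP-D3(BJ)/def2-SVP to ωB97M-V/def2-TZVP, the barrier of the cyano member moves by +16.4 kcal/mol, that of the 3-fluorophenyl member by +16.9 kcal/mol: the gap (the 3-fluorophenyl member's barrier less the cyano member's) goes from +1.8 kcal/mol to +2.3 kcal/mol and so moves by 0.5 kcal/mol.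

For the 128 pairs counted in this class, which 92 reactions make up, the sizes of the moves have these medians: 17.0 kcal/mol for a barrier, 0.4 kcal/mol for a gap; for eight of ten gaps the move is 0.6 kcal/mol or less; among the 67 pairs with a called gap at B3LYP-D3(BJ)/def2-SVP the order is the same at ωB97M-V/def2-TZVP for 59, the other way round for none and too close to call for 8; the count holds this pair too.

Where a further pair of the class comes in, the estimate of the gap at ωB97M-V/def2-TZVP is the gap at B3LYP-D3(BJ)/def2-SVP, to within 0.6 kcal/mol in eight cases of ten; the barriers themselves move at least twice as far: 17.0 kcal/mol in the median against 0.4 kcal/mol; the 0.6 kcal/mol comes from the spread of the gaps' moves and holds nothing of the error of either level.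

This pair's gap moves by 0.5 kcal/mol, within the 0.6 kcal/mol that eight of ten keep; the cyano member has the lower barrier at B3LYP-D3(BJ)/def2-SVP and at ωB97M-V/def2-TZVP alike: the order holds.

How often such an estimate holds was counted on some computed cases of the class; for further cases it may hold less often.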